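`COC(=O)CC[C@H:8]([CH3:7])[O:3][C:1](SC)=[S:9]`

On the board we have a secondary carbon, C8, carrying the oxygen O3, the methyl carbon C7 and a chain that ends in the methyl ester; O3 leads on to C1, which bears the thiocarbonyl sulfur S9 and a methylthio group: `COC(=O)CC[C@H:8]([CH3:7])[O:3][C:1](SC)=[S:9]>>COC(=O)CC[CH:8]=[CH2:7].CS[C:1](=[O:3])[SH:9]`. H7 is one of the hydrogens on C7. Reading across the arrow, we see the H7-S9 bond form while the H7-C7 and C8-O3 bonds break. C7-C8 rises to a double bond, O3-C1 rises to a double bond, and C1-S9 drops to a single bond. At the transition state the reacting atoms form a ring of six atoms.

The step drawn here, read from left to right, is a Chugaev elimination.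

What height should we look for? The forecaster reasoned that no charged intermediate would form, and it judged that reorganising the cyclic array would govern the barrier. The forecaster thought that methyl hydrogens would be slightly less activated than methylene ones. The forecaster expected the remote ester group to exert only a mild pull. It reasoned that the long carbon-sulfur bonds would relax the demands of the ring.

For the balance of the two sides, the forecaster reasoned that the lost carbon-oxygen and carbon-hydrogen bonds would be offset by a new carbon-carbon pi bond, a weak sulfur-hydrogen bond and a much stronger carbonyl. It reasoned that the driving force would lie largely in entropy; it expected the balance in electronic energy to be uphill.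

We now need a number, and first a convention: energies are given in electronic energy at ωB97M-V/def2-TZVP//B3LYP-D3(BJ)/def2-SVP in the gas phase and a barrier is counted from the reactant at its lowest located minimum, unless something else is named. The calculation arrives at a barrier that comes to 38.9 kcal/mol in electronic energy above the reactant at its lowest located minimum at ωB97M-V/def2-TZVP//B3LYP-D3(BJ)/def2-SVP in the gas phase. As for the height of the saddle point, the blind forecast of 38.0 kcal/mol for the barrier in electronic energy above the reactant at its lowest located minimum at ωB97M-V/def2-TZVP//B3LYP-D3(BJ)/def2-SVP in the gas phase came out 0.9 kcal/mol too low, which counts as a hit.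

Now we walk through the kinds of energy. With the zero-point term included, we have a barrier that comes to 34.4 kcal/mol in electronic energy with zero-point energy above the reactant at its lowest located minimum at ωB97M-V/def2-TZVP//B3LYP-D3(BJ)/def2-SVP in the gas phase. The enthalpy of activation is the enthalpy of the saddle point minus that of the reactant, each with its zero-point and thermal terms. Next stands a barrier that comes to 34.4 kcal/mol in enthalpy above the reactant at its lowest located minimum at ωB97M-V/def2-TZVP//B3LYP-D3(BJ)/def2-SVP in the gas phase. Free energy brings a barrier that comes to 34.1 kcal/mol in free energy (harmonic, 1 atm) above the reactant at its lowest located minimum at ωB97M-V/def2-TZVP//B3LYP-D3(BJ)/def2-SVP in the gas phase. The treatment of the low modes gives a barrier that comes to 34.4 kcal/mol in free energy (low modes after Grimme, 1 atm) above the reactant at its lowest located minimum at ωB97M-V/def2-TZVP//B3LYP-D3(BJ)/def2-SVP in the gas phase. The standard state comes next, with a barrier that comes to 34.1 kcal/mol in free energy (harmonic, 1 M) above the reactant at its lowest located minimum at ωB97M-V/def2-TZVP//B3LYP-D3(BJ)/def2-SVP in the gas phase. Both changes at once leave us with a barrier that comes to 34.4 kcal/mol in free energy (low modes after Grimme, 1 M) above the reactant at its lowest located minimum at ωB97M-V/def2-TZVP//B3LYP-D3(BJ)/def2-SVP in the gas phase.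

Let us keep the structures and change the method. On the geometries optimised at B3LYP-D3(BJ)/def2-SVP, the saddle point's and those of the minima on both sides, the barrier in electronic energy above the reactant at its lowest located minimum in the gas phase comes to 33.1 kcal/mol at B3LYP-D3(BJ)/def2-SVP, 34.0 kcal/mol at B3LYP-D3(BJ)/6-31G(d), 39.7 kcal/mol at M06-2X/6-311+G(d,p), 36.3 kcal/mol at ωB97X-D/6-311+G(d,p) and 38.9 kcal/mol at ωB97M-V/def2-TZVP. Each shift can be read against the level of the geometries. From B3LYP-D3(BJ)/def2-SVP to B3LYP-D3(BJ)/6-31G(d)//B3LYP-D3(BJ)/def2-SVP the barrier, counted from the reactant at its lowest located minimum, moves by 0.9 kcal/mol: the two values count as about the same; both barriers are in electronic energy in the gas phase. From B3LYP-D3(BJ)/def2-SVP to M06-2X/6-311+G(d,p)//B3LYP-D3(BJ)/def2-SVP the barrier, counted from the reactant at its lowest located minimum, rises by 6.6 kcal/mol; both barriers are in electronic energy in the gas phase. From B3LYP-D3(BJ)/def2-SVP to ωB97X-D/6-311+G(d,p)//B3LYP-D3(BJ)/def2-SVP the barrier, counted from the reactant at its lowest located minimum, rises by 3.2 kcal/mol; both barriers are in electronic energy in the gas phase.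

Where does the step lead? The path ends with a reaction energy of 7.7 kcal/mol in electronic energy between the minima at the two ends of the path at ωB97M-V/def2-TZVP//B3LYP-D3(BJ)/def2-SVP in the gas phase. The geometry's level has a reaction energy of 8.4 kcal/mol in electronic energy between the minima at the two ends of the path at B3LYP-D3(BJ)/def2-SVP in the gas phase. The separated products show a reaction energy of 14.2 kcal/mol in electronic energy between the separate, relaxed molecules of the two sides at ωB97M-V/def2-TZVP//B3LYP-D3(BJ)/def2-SVP in the gas phase. The blind forecast of 7.0 kcal/mol for the reaction energy in electronic energy between the separate, relaxed molecules of the two sides at ωB97M-V/def2-TZVP//B3LYP-D3(BJ)/def2-SVP in the gas phase came out 7.2 kcal/mol too low.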